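A chemist reading this step starts with what hangs on the reacting atoms. The reaction as drawn is `C=[C:9]([O:2]O)[CH2:5][C:6](=O)O>>C=[C:9]=[CH2:5].O=[C:6](O)[O:2]O`. C9 is a vinyl carbon. It carries a terminal methylene through a double bond, and it also carries a hydroperoxide group whose inner oxygen is O2. Next to C9 stands the methylene carbon C5, and C5 carries C6, the carbon of a carboxylic acid. The acid group keeps its carbonyl oxygen and its hydroxyl on C6 on both sides of the arrow. O2 likewise keeps its outer oxygen. The terminal methylene on C9 stays doubly bonded, and C5 keeps its two hydrogens.

What changes is the link between these groups. C6-O2 forms, C5-C6 breaks and C9-O2 breaks, and C5-C9 rises to a double bond. One fragment is allene, and the other is the acid carbon with the peroxide oxygen now attached to it. At the transition state the reacting atoms C6, C5, C9 and O2 form a ring of four atoms.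

From the structures alone one would expect a hard step. The forecaster reasoned that the carboxyl carbon would be pushed onto an oxygen of an electron-poor peroxide link. It argued that no lone pair or hydrogen would be placed to relay the change through a larger ring. The forecaster judged a four-centre shift across a single carbon to be about as unfavourable as such a rearrangement could get. It concluded that the step would be a costly one.

On the sequence, the forecaster expected C6 to lean toward O2 while C5-C6 stretched, since that exchange should cost the acid group the least. The loss of C9-O2 and the flattening of C5 should then come afterward, so C5-C6 would change before C9-O2. The forecaster pictured the transition state at the handover between these motions, roughly midway between reactant and product. It reasoned that acyl transfer and allene release would be distinct motions, so the path should run in two stages.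

Now the computed path. For everything that comes next, the level is B3LYP-D3(BJ)/def2-SVP in the gas phase and the energies are given in electronic energy, unless something else is named; a barrier is counted from the minimum at the reactant end of the path. For the bonds, the bond orders are of Wiberg's kind, in the IAO basis.

What to watch in the four-atom ring are the three bonds C6-O2, C5-C6 and C9-O2. At 49% of the stretch of the path in which the bonds change the electronic energy at B3LYP-D3(BJ)/def2-SVP in the gas phase is 70.5 kcal/mol above the minimum at the reactant end of the path, with C6-O2 at 1.62 Å (bond order 0.56), C5-C6 at 1.74 Å (0.70), C9-O2 at 1.88 Å (0.51).

Where along this stretch is the top of the path? The transition state lies at 61% of the stretch of the path in which the bonds change. C9-O2 is further along than C5-C6 at the transition state. As to its place on the path, the blind forecast that the transition state would be central does not hold: judged by how far the bond changes have come, the transition state is late.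

How high does that top stand? The climb comes to a barrier of 76.7 kcal/mol in electronic energy above the minimum at the reactant end of the path at B3LYP-D3(BJ)/def2-SVP in the gas phase. Right beside it stands a barrier of 77.8 kcal/mol in electronic energy above the minimum at the reactant end of the path at ωB97M-V/def2-TZVP//B3LYP-D3(BJ)/def2-SVP in the gas phase. The blind forecast of 50.0 kcal/mol for the barrier in electronic energy above the minimum at the reactant end of the path at B3LYP-D3(BJ)/def2-SVP in the gas phase was 26.7 kcal/mol too low.

Next comes the question a bench chemist asks of any rearrangement: do the bonds move as one event, or one after the other? Along the path C6-O2 and C9-O2 change together. C6-O2 is half changed at 46% of the stretch of the path in which the bonds change, and C9-O2 is half changed at 49% of that stretch. C5-C6 is half changed at 60% of that stretch. The blind forecast that the path would run in two stages does not hold: along the path the bonds change in one stage. On the sequence of the two breaking bonds, the forecast that C5-C6 would change before C9-O2 along the path has the numbers leaning against it: they put C9-O2 ahead, though not by enough on every measure for a firm call.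

One more look at the same three bonds, out past the top of the path, finishes the story. At 97% of the stretch of the path in which the bonds change the electronic energy at B3LYP-D3(BJ)/def2-SVP in the gas phase is 49.3 kcal/mol above the minimum at the reactant end of the path, with C6-O2 at 1.38 Å (bond order 0.95), C5-C6 at 2.45 Å (0.04), C9-O2 at 2.36 Å (0.02). At 97% of that stretch the path is not yet at its end: the energy there lies 22.7 kcal/mol above the minimum at the product end of the path. The whole step has a reaction energy in electronic energy between the minima at the two ends of the path at B3LYP-D3(BJ)/def2-SVP in the gas phase that comes to 26.6 kcal/mol.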